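Let us put the step on the board: `C/[C:1](=[N:5]\C1CC1)[N-:2][N+:7]#[C:3]c1cccc([N+](=O)[O-])c1>>C[c:1]1[n:5](C2CC2)[c:3](-c2cccc([N+](=O)[O-])c2)[n:7][n:2]1`. We start with what sits on the atoms involved. C3 carries the aryl ring, with its nitro group meta to the point of attachment. N5 carries the cyclopropyl group, and C1 carries the methyl group. N2 bears a formal negative charge and N7 a formal positive one. C1-N5 is drawn double and C3-N7 is drawn triple. The one new bond is C3-N5, and N2-C1 gains double-bond character, while C1-N5 loses some and C3-N7 drops from triple to double. The drawn product holds a ring of five atoms. As drawn, from left to right, this step is a ring closure of an N-imidoyl nitrile imine to a 4H-1,2,4-triazole.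

What do we write down as the barrier of this saddle point? From which point on the path do we count it? And how far does the figure move when we keep the structures and change the method, or replace the surroundings? Let us fix a convention. Unless something else is named, barriers are counted from the reactant at its lowest located minimum and given in electronic energy, in the gas phase, at ωB97M-V/def2-TZVP//B3LYP-D3(BJ)/def2-SVP. For this ring closure the calculation has a 3.9 kcal/mol barrier above the reactant at its lowest located minimum, in electronic energy at ωB97M-V/def2-TZVP//B3LYP-D3(BJ)/def2-SVP in the gas phase.

Now the starting point of the count. The path through the saddle point ends on its reactant side in a minimum of its own, and this gives us a second starting point. There the calculation has a 3.7 kcal/mol barrier above the minimum at the reactant end of the path, in electronic energy at ωB97M-V/def2-TZVP//B3LYP-D3(BJ)/def2-SVP in the gas phase.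

Next we hold the structures still and change the method. Level after level on the same structures (the saddle point and the minima on both sides, from B3LYP-D3(BJ)/def2-SVP), the barrier in electronic energy above the reactant at its lowest located minimum in the gas phase reads 4.5 kcal/mol at B3LYP-D3(BJ)/def2-SVP, 6.2 kcal/mol at B3LYP/6-31G(d), 5.9 kcal/mol at M06-2X/6-311+G(d,p), 6.5 kcal/mol at M06-2X/def2-TZVP and 3.9 kcal/mol at ωB97M-V/def2-TZVP. We then take the changes one at a time, each against the level that supplied the geometries. In electronic energy in the gas phase, the change from B3LYP-D3(BJ)/def2-SVP to B3LYP/6-31G(d)//B3LYP-D3(BJ)/def2-SVP raises the barrier, counted from the reactant at its lowest located minimum, by 1.7 kcal/mol. On the next line of the board, in electronic energy in the gas phase, the change from B3LYP-D3(BJ)/def2-SVP to M06-2X/6-311+G(d,p)//B3LYP-D3(BJ)/def2-SVP raises the barrier, counted from the reactant at its lowest located minimum, by 1.4 kcal/mol. And on the line below it, in electronic energy in the gas phase, the change from B3LYP-D3(BJ)/def2-SVP to M06-2X/def2-TZVP//B3LYP-D3(BJ)/def2-SVP raises the barrier, counted from the reactant at its lowest located minimum, by 2.0 kcal/mol.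

Last come the surroundings, with two continuum models for each of two media. How far does the barrier move in each of the four cases? At B3LYP-D3(BJ)/def2-SVP, in electronic energy, a conductor-like polarizable continuum model of acetonitrile in place of the gas phase moves the barrier, counted from the reactant at its lowest located minimum, by 0.0 kcal/mol: the two values count as about the same. Staying with that medium, at B3LYP-D3(BJ)/def2-SVP, in electronic energy, the SMD (solvation model based on density) continuum model of acetonitrile in place of the gas phase moves the barrier, counted from the reactant at its lowest located minimum, by 0.4 kcal/mol: the two values count as about the same. The other medium comes next, and at B3LYP-D3(BJ)/def2-SVP, in electronic energy, a conductor-like polarizable continuum model of toluene in place of the gas phase moves the barrier, counted from the reactant at its lowest located minimum, by 0.0 kcal/mol: the two values count as about the same. To close the column, at B3LYP-D3(BJ)/def2-SVP, in electronic energy, the SMD (solvation model based on density) continuum model of toluene in place of the gas phase moves the barrier, counted from the reactant at its lowest located minimum, by 0.8 kcal/mol: the two values count as about the same.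

Where does the step lead? The path has a reaction energy that comes to -48.6 kcal/mol between the minima at the two ends of the path, in electronic energy at B3LYP-D3(BJ)/def2-SVP in the gas phase. It also has a reaction energy that comes to -58.4 kcal/mol between the minima at the two ends of the path, in electronic energy at ωB97M-V/def2-TZVP//B3LYP-D3(BJ)/def2-SVP in the gas phase.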